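What can be read off the drawing alone? The reactant is `CN(CN)OC(C)(C)C`, with labels `C[N:3](CN)[O:7][C:1](C)(C)C`. C1 is a quaternary carbon that carries three methyl groups and is bonded to O7. O7 is bonded in turn to N3, and N3 bears a methyl group and an aminomethyl group. In the product, `C[N+:3](CN)([O-:7])[C:1](C)(C)C`, the carbon with its three methyl groups sits on N3, which now has four substituents and a formal positive charge, while O7 keeps only its bond to N3 and has a formal negative charge. Two bonds change: C1-O7 breaks and C1-N3 forms. The nitrogen-oxygen bond is drawn in both structures, so the carbon moves from one atom to its direct neighbour.

What would somebody say who had only these drawings? The forecaster reasoned that the bond from a tertiary carbon to oxygen should be the weakest link and should stretch first. It reasoned that the carbon would swing toward the nitrogen lone pair only once this stretching had gone a long way. The forecaster pictured a transition state like a dissociating pair of fragments, and it expected that transition state to be late. The path was expected to run in two stages through a single saddle, the one given to cleavage and the other to bond formation. For the barrier, the forecaster assumed a charge-separated product lying above the reactant, and it guessed the height by adding a reverse barrier to that difference.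

Each of these claims needs a number. Two conventions have to be fixed beforehand. On the energies: barriers are counted from the minimum at the reactant end of the path; unless something else is named they are given in electronic energy, in the gas phase, at B3LYP-D3(BJ)/def2-SVP. On the bonds: by bond order is meant the Wiberg bond order in the IAO basis.

Where do C1, O7 and N3 stand at a point near the start of the bond changes, and what has been paid in energy there? In the calculation, 26% into the stretch of the path in which the bonds change, the electronic energy at B3LYP-D3(BJ)/def2-SVP in the gas phase stands at 53.4 kcal/mol above the minimum at the reactant end of the path; C1-N3 is 2.20 Å long (bond order 0.02), C1-O7 is 1.83 Å long (0.73).

The next thing to know is where the top of the path lies. The transition state comes at 67% of the stretch of the path in which the bonds change. Concerning that location, the blind forecast that the transition state would be late does not hold: judged by how far the bond changes have come, the transition state is central.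

How high is the top? The path passes over a barrier in electronic energy above the minimum at the reactant end of the path at B3LYP-D3(BJ)/def2-SVP in the gas phase that comes to 74.0 kcal/mol. A single-point check on the same geometries yields a barrier in electronic energy above the minimum at the reactant end of the path at ωB97M-V/def2-TZVP//B3LYP-D3(BJ)/def2-SVP in the gas phase that comes to 75.4 kcal/mol. On the height, then: the blind forecast of 58.0 kcal/mol for the barrier in electronic energy above the minimum at the reactant end of the path at B3LYP-D3(BJ)/def2-SVP in the gas phase lies 16.0 kcal/mol under the calculated value.

What can be said about how the two bonds share the path? Two markers are available. C1-O7 reaches half of its change at 53% of the stretch of the path in which the bonds change. C1-N3 reaches half of its change at 71% of that stretch. As to the sequence, the blind forecast that C1-O7 would change before C1-N3 along the path has the numbers leaning in its favour: they put C1-O7 ahead, though not by enough on every measure for a firm call. The forecast that the path would run in two stages does not hold: the path runs in one stage.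

What remains to be checked is the product side of the saddle: the position of C1 between its two neighbours, and the energy still stored. Close to the end of the changes, 95% into the stretch of the path in which the bonds change, the electronic energy at B3LYP-D3(BJ)/def2-SVP in the gas phase stands at 62.5 kcal/mol above the minimum at the reactant end of the path; C1-N3 is 1.88 Å long (bond order 0.70), C1-O7 is 2.20 Å long (0.02).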